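What happens when a ketene bearing a methoxy group meets a ketene bearing a trifluoromethyl group, and how high is the climb?

That is a good question to take slowly, and the drawing is the place to start. In `CO[CH:7]=[C:2]=O` the methoxy group sits directly on C7, and C7 is doubly bonded to C2, which also carries a doubly bonded oxygen. In `FC(F)(F)C=[C:3]=[O:5]` the trifluoromethyl group sits one carbon away from C3, and C3 is doubly bonded both to that carbon and to O5. Now compare the product, `CO[C@H:7]1[C:2](=O)[O:5]/[C:3]1=C\C(F)(F)F`. Its drawing holds a four-membered ring. C7 still bears the methoxy group, and C2 still bears its doubly bonded oxygen. C3 keeps a double bond to the carbon that carries the trifluoromethyl group.

Two bonds form, C7-C3 and C2-O5. Meanwhile C7-C2 drops to a single bond, and C3-O5 drops to a single bond as well. The step drawn here, read from left to right, is a [2+2] cycloaddition of two ketenes to a 4-alkylidene beta-lactone (the diketene type).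

Before any calculation, let us see what the structures alone might suggest. Someone looking only at the drawings would start from the substituents. The forecaster reasoned that the methoxy group would push electron density onto C7, which is probably mistaken: such a group donates toward the far carbon, C2, and C7 owes its nucleophilicity to the ketene unit itself. It reasoned that the trifluoromethyl group would leave C3 strongly electrophilic and O5 ready to carry negative charge. The forecaster expected C7-C3 to form ahead of C2-O5, as a polar addition of C7 into the other ketene. The forecaster expected such a polar addition to make the barrier easy to cross. The forecaster judged that the transition state would lie early on the path, with C2-O5 still unformed. The forecaster pictured a path in two stages, with a zwitterionic plateau between the carbon-carbon bond and the closing of the oxygen onto C2.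

Now we can walk along the computed path and test each of those ideas. We need two conventions for that. Barriers are counted from the complex of the two partners; unless something else is named they are given in electronic energy, in the gas phase, at B3LYP-D3(BJ)/def2-SVP. By bond order is meant the Wiberg bond order in the IAO basis, by charge the IAO charge.

Where is the top of the climb, and how do the two new bonds look when we get there? The transition state lies at 36% of the stretch of the path in which the bonds change. At 36% of the stretch of the path in which the bonds change the electronic energy at B3LYP-D3(BJ)/def2-SVP in the gas phase is 17.6 kcal/mol above the complex of the two partners, with C7-C3 at 1.90 Å (bond order 0.45), C2-O5 at 2.48 Å (0.11). For the height of that climb, the calculation gives a 17.6 kcal/mol barrier in electronic energy above the complex of the two partners at B3LYP-D3(BJ)/def2-SVP in the gas phase, and beside it stands a 16.7 kcal/mol barrier in electronic energy above the complex of the two partners at ωB97M-V/def2-TZVP//B3LYP-D3(BJ)/def2-SVP in the gas phase. The blind forecast of 12.0 kcal/mol for the barrier in electronic energy above the complex of the two partners at B3LYP-D3(BJ)/def2-SVP in the gas phase was 5.6 kcal/mol too low. As to the place of the saddle point, the blind forecast that the transition state would be early holds: judged by how far the bond changes have come, the transition state is early.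

Next comes the question you should always ask when two bonds are being made: do they change together, or one after the other? Look at where each bond passes the midpoint of its change. C7-C3 reaches half of its change at 38% of the stretch of the path in which the bonds change, and C2-O5 reaches half of its change at 70% of that stretch. On the sequence, the blind forecast that C7-C3 would change before C2-O5 along the path holds: along the path C7-C3 changes before C2-O5. Turning to the shape of the whole path, the forecast that the path would run in two stages does not hold: the path has a single stage.

Now move on along the path and look again at C2-O5, the bond that closes the ring. How do the two new bonds stand further along? At 76% of the stretch of the path in which the bonds change the electronic energy at B3LYP-D3(BJ)/def2-SVP in the gas phase is 2.2 kcal/mol below the complex of the two partners, with C7-C3 at 1.55 Å (bond order 0.88), C2-O5 at 1.83 Å (0.56).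

The point at 76% of that stretch is not the path's end: its energy stands 24.9 kcal/mol above the minimum at the product end of the path. The whole step has a -27.1 kcal/mol reaction energy in electronic energy between the minima at the two ends of the path at B3LYP-D3(BJ)/def2-SVP in the gas phase.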